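The reaction as drawn is `CCO[Si:4]C.C[SiH:2](C)C>>CCO[Si@H:4](C)[Si:2](C)(C)C`. On the left, Si4 carries an ethoxy group, bound through its oxygen, and a methyl group, and these two groups are all that it carries. Si2 carries three methyl groups and the hydrogen H2. As drawn, from left to right, this step is an insertion of a silylene into the Si-H bond of a hydrosilane. The silylene in this step bears a hetero atom on its silicon.

Three bonds change: Si4-Si2 forms, Si4-H2 forms, and Si2-H2 breaks. On the right, Si4 carries the ethoxy group, the methyl group, the former H2 and Si2 with its three methyl groups. The saddle point of this step and the minima on both sides were optimised at B3LYP-D3(BJ)/def2-SVP, and each other level named below is a single point on those geometries. Two matters are open. How high is the barrier at each of these levels, and what reaction energy does each give? By how much does each barrier differ from the one at the geometry's own level?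

The level is B3LYP-D3(BJ)/def2-SVP in the gas phase and the energies are given in electronic energy, unless something else is named; a barrier is counted from the separated molecules. The starting value for this saddle point is a barrier in electronic energy above the separated molecules at B3LYP-D3(BJ)/def2-SVP in the gas phase that comes to 7.2 kcal/mol. A single point on the same structures gives a barrier in electronic energy above the separated molecules at M06-2X/6-31G(d)//B3LYP-D3(BJ)/def2-SVP in the gas phase that comes to 8.0 kcal/mol. Changing the basis set of that single point gives a barrier in electronic energy above the separated molecules at M06-2X/6-311+G(d,p)//B3LYP-D3(BJ)/def2-SVP in the gas phase that comes to 8.6 kcal/mol. The remaining single point, a different method with that same basis set, gives a barrier in electronic energy above the separated molecules at ωB97X-D/6-311+G(d,p)//B3LYP-D3(BJ)/def2-SVP in the gas phase that comes to 8.3 kcal/mol.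

Now the two ends of the step, with the separated reactants set against `CCO[Si@H](C)[Si](C)(C)C`. The calculation finds a reaction energy of -39.8 kcal/mol in electronic energy between the separate, relaxed molecules of the two sides at B3LYP-D3(BJ)/def2-SVP in the gas phase. The single points, in the same sequence, begin with a reaction energy of -39.0 kcal/mol in electronic energy between the separate, relaxed molecules of the two sides at M06-2X/6-31G(d)//B3LYP-D3(BJ)/def2-SVP in the gas phase. Next comes a reaction energy of -37.8 kcal/mol in electronic energy between the separate, relaxed molecules of the two sides at M06-2X/6-311+G(d,p)//B3LYP-D3(BJ)/def2-SVP in the gas phase. The series closes with a reaction energy of -40.3 kcal/mol in electronic energy between the separate, relaxed molecules of the two sides at ωB97X-D/6-311+G(d,p)//B3LYP-D3(BJ)/def2-SVP in the gas phase.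

What remains is the difference in each barrier from the geometry's own level, taken in the same sequence. Going from B3LYP-D3(BJ)/def2-SVP to M06-2X/6-31G(d)//B3LYP-D3(BJ)/def2-SVP, in electronic energy in the gas phase, moves the barrier, counted from the separated molecules, by 0.8 kcal/mol, which counts as about the same. Next, going from B3LYP-D3(BJ)/def2-SVP to M06-2X/6-311+G(d,p)//B3LYP-D3(BJ)/def2-SVP, in electronic energy in the gas phase, raises the barrier, counted from the separated molecules, by 1.4 kcal/mol. Finally, going from B3LYP-D3(BJ)/def2-SVP to ωB97X-D/6-311+G(d,p)//B3LYP-D3(BJ)/def2-SVP, in electronic energy in the gas phase, raises the barrier, counted from the separated molecules, by 1.1 kcal/mol.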